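`C[C:6](C#N)=[N+:3]=[N-:1].Cl[C:8]#[CH:2]>>C[C@:6]1(C#N)[N:3]=[N:1][CH:2]=[C:8]1Cl`

`C[C:6](C#N)=[N+:3]=[N-:1].N#C[C:8]#[CH:2]>>C[C@:6]1(C#N)[N:3]=[N:1][CH:2]=[C:8]1C#N`

Read from left to right, both reactions drawn here are of one class: each is a 1,3-dipolar cycloaddition of a diazo compound to an alkyne.

One group changes: the chloro member has a chlorine atom on C8, and the cyano member has a cyano group on that atom. C8 is an alkyne carbon that gains a bond, so the change stands directly on a reacting atom. Everything else in the two drawings is the same.

The diazo partner is shared. C6 carries a methyl group, a cyano group and the diazo unit, with N3 formally positive and the terminal N1 formally negative. Note to self: the cyano group on C6 belongs to both members, so don't mix it up with the one on C8. In the alkyne partner, C8 is triply bonded to C2, and C2 carries a hydrogen.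

Two bonds form in each member: C6-C8 and N1-C2. No bond is drawn as breaking. C6-N3 drops to a single bond. C8-C2 is drawn triple on the left and double on the right.

Each product is a ring of five atoms, running C6, N3, N1, C2, C8, with double bonds between N3 and N1 and between C2 and C8. C6 is a saturated ring carbon and a stereocentre, holding its methyl and cyano groups. The chlorine atom or cyano group stands on C8, right beside C6.

Which barrier is the lower is said only for gaps over 1.0 kcal/mol; the two barriers have the same kind of zero: the separated molecules; both kinds of energy are computed on one set of geometries, optimised at B3LYP-D3(BJ)/def2-SVP, with the harmonic frequencies from there; every barrier below is computed at B3LYP-D3(BJ)/def2-SVP in the gas phase; the free energies are for 298.15 K, each molecule taken as an ideal gas at 1 atm; two freely moving molecules have become one body at the saddle point, which trades translation and rotation for vibration, and the free energy counts this trade where the electronic energy does not.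

In electronic energy the barrier is 13.0 kcal/mol for the chloro member and 11.8 kcal/mol for the cyano member: the cyano member has the lower barrier, by 1.2 kcal/mol.

In free energy one finds a barrier of 25.1 kcal/mol for the chloro member and of 23.9 kcal/mol for the cyano member: the two lie 1.2 kcal/mol apart, and the cyano member has the lower barrier.

The chloro member's barrier moves by +12.1 kcal/mol from electronic energy to free energy, the cyano member's by +12.1 kcal/mol; the gap, the cyano member's barrier less the chloro member's, stays at -1.2 kcal/mol: unchanged to the tenth.

Across 407 counted pairs of 380 reactions in this class, a barrier's move has a median size of 12.9 kcal/mol, a gap's move one of 0.6 kcal/mol, and eight of ten gaps move by no more than 1.1 kcal/mol; among the 282 pairs with a called gap in electronic energy the order is the same in free energy for 237, the other way round for 1 and too close to call for 44; this pair is one of those counted.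

For a further pair of this class, the gap in free energy is usually found within 1.1 kcal/mol of the gap in electronic energy; the barriers themselves move at least twice as far: 12.9 kcal/mol in the median against 0.6 kcal/mol; what is counted is what the change of the kind of energy does to a pair's gap, not the error of the harmonic treatment.

Here the gap moves by 0.0 kcal/mol, which is within the allowance of 1.1 kcal/mol; the pair's order holds: the cyano member has the lower barrier in electronic energy and in free energy.

How often such an estimate holds was counted on some computed cases of the class; for further cases it may hold less often.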